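`C1CCC([C@@H:9]2[CH:5]=[CH:6][CH2:8][N:7]=[N:1]2)C1>>C1CCC(/[CH:9]=[CH:5]\[CH:6]=[CH2:8])C1.[N:1]#[N:7]`

`c1cc([C@@H:9]2[CH:5]=[CH:6][CH2:8][N:7]=[N:1]2)co1>>c1cc(/[CH:9]=[CH:5]\[CH:6]=[CH2:8])co1.[N:1]#[N:7]`

As drawn, from left to right, either reaction is a retro-Diels-Alder loss of dinitrogen from a 3,6-dihydropyridazine to a diene.

Both reactants are built on one six-membered ring, running C9, C5, C6, C8, N7, N1 and back to C9. The ring holds a carbon-carbon double bond between C5 and C6 and a nitrogen-nitrogen double bond between N7 and N1. C8 is a methylene carbon, and C9 is a stereocentre carrying one hydrogen and one further group. In both members two bonds break, C9-N1 and C8-N7, and these are the two bonds that join the nitrogen pair to the carbon chain. C5-C6 drops to a single bond, while C9-C5 and C6-C8 each rise to a double bond. The one group that is changed stands directly on C9, an atom that loses a bond. In the cyclopentyl member it is a saturated ring of five carbons. In the 3-furyl member it is a five-membered ring of four carbons and one oxygen, attached through a ring carbon that has no bond to the oxygen. N1 and N7 remain bonded to each other and leave as dinitrogen, with a triple bond between them. The other product is a diene with the chain C9, C5, C6, C8, a methylene end at C8 and the group on C9.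

One set of geometries, from B3LYP-D3(BJ)/def2-SVP, serves both kinds of energy, and the harmonic frequencies come from there too; at 1.0 kcal/mol or less a gap counts as too close to call; the two barriers have one kind of zero: the reactant at its lowest located minimum; all barriers here come from one level, B3LYP-D3(BJ)/def2-SVP, in the gas phase; a zero-point-corrected energy holds the electronic energy and the zero-point energy of the harmonic vibrations. In electronic energy the calculation gives 12.1 kcal/mol for the cyclopentyl member and 8.5 kcal/mol for the 3-furyl member: the two lie 3.6 kcal/mol apart, and the 3-furyl member has the lower barrier. The cyclopentyl member's barrier stands at 10.2 kcal/mol and the 3-furyl member's at 6.7 kcal/mol in the zero-point-corrected energy; between the two lies a gap of 3.5 kcal/mol, the 3-furyl member being the lower. The change from electronic energy to the zero-point-corrected energy moves the cyclopentyl member's barrier by -1.9 kcal/mol and the 3-furyl member's by -1.8 kcal/mol; with its sign, as the 3-furyl member's barrier less the cyclopentyl member's, the gap reads -3.6 kcal/mol and then -3.5 kcal/mol: a move of 0.1 kcal/mol. For the 315 pairs counted in this class, which 253 reactions make up, the same change of the kind of energy moves a barrier by 1.8 kcal/mol in the median and a pair's gap by 0.1 kcal/mol, sizes without sign; eight of ten gaps move by 0.3 kcal/mol or less; of the 144 pairs whose gap is called in electronic energy, the order is kept in the zero-point-corrected energy by 131, turned round by none and too close to call for 13; this pair is among those counted. As for a further pair of this class, the estimate of the gap in the zero-point-corrected energy is the gap in electronic energy, to within 0.3 kcal/mol in eight cases of ten; a barrier by itself moves by 1.8 kcal/mol in the median, at least twice as far as a gap (0.1 kcal/mol); none of these numbers says how accurate the harmonic treatment is. This pair's gap moves by 0.1 kcal/mol, within the 0.3 kcal/mol that eight of ten keep; and the order stands: the lower barrier is the 3-furyl member's in electronic energy and in the zero-point-corrected energy.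

How often such an estimate holds was counted on some computed cases of the class; for further cases it may hold less often.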